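Which bonds change in the step `CO[C:2]#[CH:9].C[BH:4]C>>CO[C:2](=[CH2:9])[B:4](C)C`, and how high is its barrier? The alkyne carbon C2 carries a methoxy group through its oxygen, while C9, the other end of the triple bond, carries one hydrogen. The boron atom B4 carries two methyl groups and the hydrogen H4. The step drawn here, read from left to right, is a hydroboration of an alkyne by a free monomeric borane, boron and hydrogen adding to one side over four centres. Between the two molecules, C2-B4 forms, joining the carbon with the methoxy group to boron. C9-H4 forms as well, and B4-H4 breaks, which moves H4 from boron to the terminal carbon. C2-C9 drops to a double bond. The product has a methylene end at C9, which holds the former H4 and the hydrogen it had from the start; C2 bears the methoxy group and boron, and B4 bears C2 and the two methyl groups. One level throughout, B3LYP-D3(BJ)/def2-SVP, geometries and harmonic frequencies included; 298.15 K, ideal gases at 1 atm each; in this class two molecules meet at the saddle point; each barrier is taken from the separated molecules. Zero-point energy, thermal enthalpy and entropy all change on the way up; the first two changes, and minus the temperature times the third, make the electronic barrier a free energy of activation. A correction of +14.5 kcal/mol leads from this step's barrier of 2.0 kcal/mol in electronic energy to 16.5 kcal/mol in free energy. +13.2 kcal/mol is the entropy term by itself: where two molecules moved and turned freely, one unit does so at the saddle point, and the rest has become vibration. 76 steps of the class are counted: their median correction is +13.5 kcal/mol, and four of five run from +10.9 kcal/mol to +14.5 kcal/mol; this step's correction lies at the upper end of that range. With 13.5 kcal/mol added, the electronic barrier met the barrier in free energy within 2.6 kcal/mol in at least four of five counted steps; the same serves for a further step of the class. 2.0 kcal/mol plus 13.5 kcal/mol makes 15.5 kcal/mol; computed: 16.5 kcal/mol; the gap, 1.0 kcal/mol, lies inside the margin.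

How often such an estimate holds was counted on some computed cases of the class; for further cases it may hold less often.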